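`[CH2:3]=[O+:2][O-:5].CC(C)(C)OC(=O)[CH:7]=[CH2:9]>>CC(C)(C)OC(=O)[C@H:7]1[O:5][O:2][CH2:3][CH2:9]1`

`[CH2:3]=[O+:2][O-:5].Clc1cccc([CH:7]=[CH2:9])c1>>Clc1cccc([C@@H:7]2[O:5][O:2][CH2:3][CH2:9]2)c1`

The pair shown is made of two reactions of a single class: each time, from left to right as drawn, a 1,3-dipolar cycloaddition of a carbonyl oxide to an alkene.

Only the group on C7 differs between the two reactions: the tert-butoxycarbonyl member bears a tert-butoxycarbonyl group there, the 3-chlorophenyl member a 3-chlorophenyl group. The left-hand side of each reaction holds two molecules. One is the carbonyl oxide, in which the methylene carbon C3 is doubly bonded to O2, which carries a formal positive charge and is singly bonded to O5, which carries a formal negative charge. The other is the alkene, with C7 doubly bonded to the terminal methylene carbon C9. The right-hand side of each reaction is one neutral molecule, containing a five-membered ring that runs C7, O5, O2, C3, C9. Two new single bonds stand there, C3-C9 and O5-C7, and they link the two molecules of the left-hand side at both ends. C3-O2 drops to a single bond, C9-C7 drops to a single bond, and the formal charges are gone. The changed group is bonded directly to C7 on both sides, an atom whose bonds change: through the carbonyl carbon in the tert-butoxycarbonyl member, through a benzene ring carbon in the 3-chlorophenyl member, whose chlorine stands at the meta position of that ring.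

Both reaction energies are defined alike: the difference between the separate, relaxed molecules of the two sides, with the left-hand side subtracted; the same structures, those optimised at B3LYP-D3(BJ)/def2-SVP, are used at both levels; the four reaction energies are electronic energies, computed for the gas phase; a difference of 1.0 kcal/mol or less is too close to call; above that, the lower reaction energy is the more negative or less positive one.

At B3LYP-D3(BJ)/def2-SVP the tert-butoxycarbonyl member shows a reaction energy of -65.4 kcal/mol, the 3-chlorophenyl member one of -65.9 kcal/mol; the two differ by 0.5 kcal/mol: too close to call.

The reaction energies at ωB97M-V/def2-TZVP are -69.1 kcal/mol (the tert-butoxycarbonyl member) and -70.2 kcal/mol (the 3-chlorophenyl member): the 3-chlorophenyl member is lower in reaction energy by 1.1 kcal/mol.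

The 3-chlorophenyl member's reaction energy less the tert-butoxycarbonyl member's equals the energy of an exchange on paper, in which the 3-chlorophenyl member's reaction runs forwards and the tert-butoxycarbonyl member's backwards.

On going from B3LYP-D3(BJ)/def2-SVP to ωB97M-V/def2-TZVP the reaction energy of the tert-butoxycarbonyl member shifts by -3.7 kcal/mol, the one of the 3-chlorophenyl member by -4.3 kcal/mol: the difference goes from -0.5 kcal/mol to -1.1 kcal/mol, a change of 0.6 kcal/mol.

In this class, where 196 pairs of 175 reactions are counted, the median shift of a reaction energy is 4.2 kcal/mol in size, the median change of a difference 0.9 kcal/mol; eight in ten differences change by 1.5 kcal/mol or less; 136 pairs can be ranked at B3LYP-D3(BJ)/def2-SVP, and at ωB97M-V/def2-TZVP the ranking is unchanged in 116, reversed in none and lost, as too close, in 20; the pairs counted for the class include this pair.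

Looking ahead to the next pair of this class, carry the difference at B3LYP-D3(BJ)/def2-SVP over unchanged; eight times out of ten the difference at ωB97M-V/def2-TZVP lies within 1.5 kcal/mol of that; of the 136 ranked pairs the ranking survives in 116; one reaction energy alone shifts by 4.2 kcal/mol in the median, at least double the 0.9 kcal/mol of a difference; agreement between the two settings is counted; the accuracy of either level is a separate matter.

The rule, applied to this pair, misses by 0.6 kcal/mol, within the 1.5 kcal/mol allowed; the call is too close at B3LYP-D3(BJ)/def2-SVP; at ωB97M-V/def2-TZVP the lower reaction energy belongs to the 3-chlorophenyl member.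

How often such an estimate holds was counted on some computed cases of the class; for further cases it may hold less often.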